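Which bonds change in `N#CC[C:5](CC#N)=[C:3]=O.FC(F)(F)[C:2]#[CH:6]>>N#CC[C:5]1(CC#N)[C:3](=O)[CH:6]=[C:2]1C(F)(F)F`, what is the barrier of this step, and where does that barrier stand among the steps of its class?

In the ketene `N#CC[C:5](=[C:3]=O)CC#N`, C5 carries two cyanomethyl groups, each attached through its methylene end, and a double bond to C3. C3 has a double bond to C5 on one side and a double bond to the ketene oxygen on the other, and it carries no other group. Neither C5 nor C3 bears a hydrogen. In the alkyne `[CH:6]#[C:2]C(F)(F)F`, C2 and C6 are the two ends of the triple bond. C2 carries the trifluoromethyl group, and C6 is the terminal carbon, with one hydrogen. The step drawn here, read from left to right, is a [2+2] cycloaddition of a ketene with an alkyne to a cyclobutenone.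

Two bonds form, C5-C2 and C3-C6, which pair the disubstituted ketene carbon with the alkyne carbon bearing the trifluoromethyl group, and the carbonyl carbon with the alkyne carbon bearing the hydrogen. C5-C3 drops to a single bond. C6-C2 is drawn as a triple bond in the alkyne and as a double bond in the product. What is new in `N#CC[C:5]1(CC#N)[C:3](=O)[CH:6]=[C:2]1C(F)(F)F` is a four-membered carbocycle made of C5, C3, C6 and C2. C5 is now a quaternary carbon, bonded to two ring atoms and two cyanomethyl groups, and C3 is now a ring ketone carbon between C5 and C6.

Geometries from B3LYP-D3(BJ)/def2-SVP; on them electronic energies in the gas phase, barriers from the separated molecules. The barrier of this step: 32.1 kcal/mol at B3LYP/def2-SVP; 24.7 kcal/mol at B3LYP-D3(BJ)/def2-SVP; the move, -7.4 kcal/mol. The median move among 102 steps of its class computed alike is -6.8 kcal/mol; between -9.3 kcal/mol and -4.7 kcal/mol fall eight of ten moves: this step lies inside that span. For a next step computed alike, put the B3LYP-D3(BJ)/def2-SVP barrier at the B3LYP/def2-SVP barrier plus the class's median, allowance 2.5 kcal/mol: for eight of ten or more of the counted steps the allowance was enough. 7.4 kcal/mol is this step's miss with nothing added, 0.6 kcal/mol its miss with the median added (32.1 kcal/mol gives 25.3 kcal/mol, against 24.7 kcal/mol at B3LYP-D3(BJ)/def2-SVP); the second is within the allowance. This step is one of the 102 steps counted.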